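Q: Here is my step, `CC(C)C[C:8]#[N+:9][CH-:1][C:2](C)=[CH2:3]>>CC(C)C[C:8]1=[N:9][CH:1]=[C:2](C)[CH2:3]1`: what has to happen to its bonds, and how hard is it?

A: C8-C3 is the bond that has to form, and no bond breaks. The product is drawn with a five-membered ring. Around the new bond the drawing changes as well: C2-C3 drops to a single bond, C1-C2 rises to a double bond, and C8-N9 is drawn triple on the left and double on the right. As drawn, from left to right, this step is a 1,5-electrocyclisation of a C-vinyl nitrile ylide.

Now look at what sits on the reacting atoms. C8 carries the isobutyl chain, C1 has one hydrogen, C2 holds a methyl group, and C3 is a bare methylene end. N9 stands between C8 and C1, with a formal plus on N9 and a formal minus on C1. So two questions are open. How far has the new bond come at the transition state, and do the two atoms that meet shift in charge on the way there? To keep our terms clear, by bond order is meant the Wiberg bond order in the IAO basis, by charge the IAO charge, at B3LYP-D3(BJ)/def2-SVP.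

The optimised saddle point has a C8-C3 distance of 2.44 Å at the transition state and C8-C3 with a bond order of 0.32. The ring bond ends up with a C8-C3 distance of 1.51 Å at the product end of the path. Back at the saddle point, C8-C3 has covered 25% of the way to its product bond order at the transition state. The neighbouring bonds stand at C2-C3 with a bond order of 1.54, C1-C2 with a bond order of 1.32 and C8-N9 with a bond order of 1.93.

What about the charges? The nitrile end has C8 with a charge of -0.03 e at the reactant end of the path, and then C8 with a charge of 0.05 e at the transition state. The methylene end has C3 with a charge of -0.34 e at the reactant end of the path, and then C3 with a charge of -0.35 e at the transition state.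

Where does this point lie between the two ends? In the calculation, this is an early transition state, and the path has a single stage.

Now for the energies: here the level is ωB97M-V/def2-TZVP//B3LYP-D3(BJ)/def2-SVP in the gas phase, energies are told in free energy (harmonic, 1 M) and a barrier is measured from the minimum at the reactant end of the path, save where something else is named. How high is the climb? The calculation gives a barrier of 10.6 kcal/mol in free energy (harmonic, 1 M) above the minimum at the reactant end of the path at ωB97M-V/def2-TZVP//B3LYP-D3(BJ)/def2-SVP in the gas phase. And where does the step end? The path closes with a -46.8 kcal/mol reaction energy in free energy (harmonic, 1 M) between the minima at the two ends of the path at ωB97M-V/def2-TZVP//B3LYP-D3(BJ)/def2-SVP in the gas phase.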